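Two fused ring systems form the core of `O=c1cc(-c2cc(O)[c:5]([OH:7])[c:6](-[c:4]3[c:1](O)cc(O)c4c(=O)cc(-c5ccc(O)c(O)c5)[o:2][c:3]43)[cH:8]2)oc2cc(O)cc(O)c12`, molecule A, each a benzene ring fused to a six-membered ring that holds an oxygen and a ketone. Each system also carries a pendant benzene ring on its oxygen-containing ring. One of these pendant rings reaches the second system directly: its C6 is bonded to C4, a carbon of the other system's fused benzene ring. The other pendant ring stays at the far end and holds two hydroxy groups.

My second drawing is `Cc1cc(C)c(S(=O)(=O)Nc2c[cH:9][c:16]([OH:15])[c:13](-[c:10]3[c:11]([OH:12])ccc4ccc[cH:18][c:14]43)[cH:19]2)cc1C`, molecule B, and it looks simpler at first. A naphthalene, meaning two fused benzene rings, is bonded through C10 to C13 of a single benzene ring. That benzene ring also holds a nitrogen, which leads through a sulfonyl group to a further benzene ring with methyl groups on it.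

Energies and coordinates were obtained with OrbMol v2 (a neural network potential).

Time to read the drawings atom by atom. Next to the axis of molecule A, C5 bears a hydroxy group, C8 bears a hydrogen, C1 bears a hydroxy group and C3 belongs to a fused ring. Around C13-C10 of molecule B, C11 bears a hydroxy group, C14 belongs to a fused ring, C16 bears a hydroxy group and C19 bears a hydrogen.

In each the step is a biaryl-type turn through the plane.

The set of neighbours is alike in the two drawings. The difference sits on the fused side: C3 carries the ring oxygen O2, whereas C14 is bonded to a carbon carrying H18. At the saddle point C5 of molecule A faces C3 and C8 faces C1. Going through the plane brings C16 of molecule B past C14 and C19 past C11. Each hydroxy hydrogen therefore meets a different partner: H7 meets O2, and H15 meets H18.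

Now the energies.

Counting starts at the starting minimum, in gas-phase electronic energy.

The path starts with a 22.7 kcal/mol barrier for molecule A.

One starting conformer of each molecule was followed.

The twist about C6-C4 of molecule A moves from about 65° through 4° in the transition structure to about 70°. The contact H7···O2 of molecule A is 2.8 Å in the first minimum, 1.6 Å in the transition structure and 2.8 Å in the second minimum. End minus start of molecule A is 0.1 kcal/mol, too little to call one the lower.

The potential imitates ωB97M-V in def2-TZVPD.

The naphthalene case comes next, with a climb of 29.0 kcal/mol to the saddle point for molecule B. The twist of one ring against the other of molecule B is about 65° in the first minimum, 20° at the transition state and about 65° in the second minimum. At the transition state, where C16 of molecule B meets C14, H15···H18 is down to 1.79 Å. Where C19 of molecule B passes C11, H19···O12 closes to 2.04 Å at the saddle. C16-O15 of molecule B turns as well on the way. C13-C10 of molecule B moves from 1.49 Å through 1.52 Å at the transition state to 1.49 Å. The angle C19-C13-C10 of molecule B is 120° in the first minimum, 115° in the transition state and 119° in the second minimum. End minus start of molecule B comes to 0.2 kcal/mol, and the two count as level.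

Each molecule has a single located transition state here, and others may exist.

Now I can set the two climbs side by side.

Molecule B has the higher barrier, 6.3 kcal/mol above that of molecule A.

At the moving bond, the drawings part at O2 and H18, while the sulfonyl arm and the second ketone system sit out beyond it.

These molecules differ in more than the groups next to the axis.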